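Picture yourself with nothing but the drawn structures in front of you. The forecaster thought at once of an addition with no helper and nothing to relay the hydrogen atoms. Here is the reaction: `CN(C)C[C:2](N)=[O:4].[H][H]>>CN(C)C[CH:2](N)[OH:4]`. The amide `CN(C)C[C:2](N)=[O:4]` meets dihydrogen, `[H][H]`, and the product is the single molecule `CN(C)C[CH:2](N)[OH:4]`. What has to change? C2-Ha forms, O4-Hb forms, Hb-Ha breaks, and the double bond C2-O4 drops to a single bond. The four reacting atoms form a ring of four at the transition state.

How did the forecaster reason toward the barrier? The forecaster argued that a strong and nonpolar bond would have to be heavily polarised in such a ring, with one hydrogen expected to turn hydride-like and the other proton-like. It reasoned that the overlap in a ring of four atoms would be poor. The forecaster thought that the amino group on the carbonyl carbon should donate into the carbonyl group, and that this should stabilise the reactant and dull the carbon toward the incoming hydrogen. The dimethylaminomethyl group was expected to do next to nothing. The forecaster concluded that the barrier should be very high.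

And the geometry? The forecaster reasoned that the oxygen lone pair would engage the proton-like hydrogen readily, while the carbon side should need much more reorganisation. The forming bond to oxygen was expected to be the shorter of the two at the saddle point, and the forming bond to carbon was expected to be somewhat longer. The forecaster judged that a weak driving force and considerable bond formation should make the transition state late.

Now you need to know where the numbers come from.

The RGD1 data set reports no path followed from this saddle point at a DFT level; it assigned the saddle point to this reaction with a trained classifier. The saddle point and the energies are the set's: electronic energies at B3LYP-D3/TZVP in the gas phase, each side as the set optimised it, each molecule on its own. Ours, at B3LYP-D3(BJ)/def2-SVP on the set's geometries, are the bond orders (Wiberg, IAO basis) and the IAO charges.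

What does the ring look like at the saddle point? The calculation gives lengths of 2.06 Å for C2-Ha and 1.08 Å for O4-Hb and 1.32 Å for Hb-Ha at the transition state. Turn next to the bond orders, where the bond order of C2-Ha at the transition state, 0.21, is smaller than that of O4-Hb, 0.54. The breaking bond shows an Hb-Ha bond order of 0.27 at the transition state, and the carbonyl bond keeps a C2-O4 bond order of 1.19. How far has each forming bond come? C2-Ha stands at 22% of its change in bond order, and O4-Hb stands at 62% of its change in bond order. For the dihydrogen bond, Hb-Ha stands at 73% of its change in bond order. Over the whole set, on average the three forming and breaking bonds stand at 53% of their change in bond order. Where does the charge sit on the two hydrogens? The calculation finds Ha with a charge of -0.49 e and Hb with a charge of 0.30 e.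

How high is the climb? The calculation gives a 69.3 kcal/mol barrier above the separate reactants. The balance between the two sides is a -2.7 kcal/mol reaction energy. For the way back you read a reverse barrier of 71.9 kcal/mol above the product.

Now go through the items one at a time with me. On the bond to carbon: the blind forecast of 1.50 Å for C2-Ha at the transition state was 0.56 Å too short. On the bond to oxygen: the forecast of 1.30 Å for O4-Hb was 0.22 Å too long. On the position of the saddle point: the blind forecast that the transition state would be late does not hold: the transition state is central. On the height: the blind forecast of 83.0 kcal/mol for the barrier was 13.7 kcal/mol too high.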